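The question is how high the barrier of this step lies and what its transition state looks like: `c1ccc(C/[CH:7]=[S+:8]/[O-:2])cc1.FC(F)(F)[C:6]#[CH:4]>>FC(F)(F)[C:6]1=[CH:4][O:2][S:8][C@@H:7]1Cc1ccccc1`. The forecaster saw the drawn structures and the list of bonds that change, and it saw no number of the calculation.

As drawn, from left to right, this step is a 1,3-dipolar cycloaddition of a sulfine (a thiocarbonyl oxide) to an alkyne. Partner A is `[O-:2]/[S+:8]=[CH:7]/Cc1ccccc1`, which bears O2, C7 and S8, and partner B is `[CH:4]#[C:6]C(F)(F)F`, which bears C4 and C6. In partner A, C7 carries the benzyl group and a hydrogen and is joined to S8. S8 is joined to O2, and the two atoms bear the formal positive and negative charges. In partner B, C6 carries the trifluoromethyl group and C4 carries the terminal hydrogen. Two bonds form, C7-C6 and O2-C4. They close a five-membered ring of O2, S8, C7, C6 and C4. C7-S8 drops to a single bond and C6-C4 drops to a double bond. C7 ends up as a stereogenic carbon that still bears the benzyl group.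

The forecaster reasoned that C7 would be the softer end of partner A, with the larger coefficient in the occupied frontier orbital. It expected O2, the harder end, to be less prone to lead. The forecaster concluded that C7-C6 would be the shorter of the two forming distances at the transition state. It expected O2-C4 to be somewhat longer. The forecaster thought that partner A should be a decent dipole. It reasoned that the trifluoromethyl group should make partner B a willing acceptor. It also thought that an alkyne partner and the loss of conjugation in the sulfine should cost something. The forecaster inferred a barrier from these three points. The forecaster argued that two pi bonds should become two new single bonds, so the step should be strongly exothermic. The forecaster concluded that the transition state would be central.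

Turn now to the saddle point. The optimised structure has C7-C6 measuring 2.33 Å at the transition state; the forecast of 2.18 Å for C7-C6 came out 0.15 Å too short, which counts as a hit. The other forming bond appears as O2-C4 measuring 2.02 Å, and the forecast of 2.32 Å for O2-C4 came out 0.30 Å too long. The forecast that C7-C6 would be the shorter forming distance does not hold: O2-C4 is the shorter. The finished ring has C7-C6 measuring 1.51 Å at the product end of the path and O2-C4 measuring 1.34 Å.

How far have the bonds come at the saddle point? The path has a single stage. The bond orders are of Wiberg's kind, in the IAO basis and the charges are IAO charges, at B3LYP-D3(BJ)/def2-SVP. The two forming bonds appear as C7-C6 with a bond order of 0.28 at the transition state and O2-C4 with a bond order of 0.36. Among the bonds already present, the optimised structure has C7-S8 with a bond order of 1.39, C6-C4 with a bond order of 2.46 and O2-S8 with a bond order of 1.14. In terms of progress, C7-C6 stands at 28% of its change in bond order, and O2-C4 stands at 30% of its change in bond order. On average the two forming bonds stand at 29% of their change in bond order. At the transition state, O2-C4 and C7-C6 are about equally far along. The blind forecast that the transition state would be central does not hold: the transition state is early.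

What happens to the charge on the four ring atoms that take part in the new bonds? The carbon end of partner A has -0.35 e on C7 at the reactant end of the path and -0.26 e on C7 at the transition state. Its oxygen end has -0.80 e on O2 at the reactant end of the path and -0.67 e on O2 at the transition state. The alkyne carbon with the trifluoromethyl group has -0.11 e on C6 at the reactant end of the path and -0.18 e on C6 at the transition state. The terminal alkyne carbon has -0.11 e on C4 at the reactant end of the path and -0.06 e on C4 at the transition state. Counted by molecule, partner A has given up 0.07 e of charge at the transition state, and partner B has taken up 0.07 e of charge at the transition state.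

Energies come next: barriers are counted from the separated molecules; unless something else is named they are given in electronic energy with zero-point energy, in the gas phase, at B3LYP-D3(BJ)/def2-TZVP//B3LYP-D3(BJ)/def2-SVP. The frontier orbitals of partner A are the HOMO of partner A at -6.7 eV at B3LYP-D3(BJ)/def2-SVP and the LUMO of partner A at -2.1 eV at B3LYP-D3(BJ)/def2-SVP. Those of partner B are the HOMO of partner B at -8.9 eV at B3LYP-D3(BJ)/def2-SVP and the LUMO of partner B at -0.3 eV at B3LYP-D3(BJ)/def2-SVP. Across the two molecules, the gap from the HOMO of partner B to the LUMO of partner A at B3LYP-D3(BJ)/def2-SVP, 6.8 eV, is larger than the gap from the HOMO of partner A to the LUMO of partner B at B3LYP-D3(BJ)/def2-SVP, 6.4 eV.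

On the cost of reshaping the two molecules, the electronic distortion energy of partner A at B3LYP-D3(BJ)/def2-SVP in the gas phase, 10.1 kcal/mol, and that of partner B, 10.9 kcal/mol, are about the same. The contact of the reshaped molecules brings an electronic interaction energy of -16.0 kcal/mol between the two distorted partners at the transition state at B3LYP-D3(BJ)/def2-SVP in the gas phase. The first figure for the climb is a barrier in electronic energy above the separated molecules at B3LYP-D3(BJ)/def2-SVP in the gas phase that comes to 4.9 kcal/mol. Over the whole step the calculation gives a reaction energy in electronic energy with zero-point energy between the separate, relaxed molecules of the two sides at B3LYP-D3(BJ)/def2-TZVP//B3LYP-D3(BJ)/def2-SVP in the gas phase that comes to -50.2 kcal/mol. The figure the question asks for is a barrier in electronic energy with zero-point energy above the separated molecules at B3LYP-D3(BJ)/def2-TZVP//B3LYP-D3(BJ)/def2-SVP in the gas phase that comes to 15.1 kcal/mol; the blind forecast of 15.0 kcal/mol for the barrier in electronic energy with zero-point energy above the separated molecules at B3LYP-D3(BJ)/def2-TZVP//B3LYP-D3(BJ)/def2-SVP in the gas phase came out 0.1 kcal/mol too low, which counts as a hit.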